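`O=[N+]([O-])c1ccc(/[CH:9]=[CH:8]/[CH2:3][O:5][CH:2]=[CH2:4])cc1`

Exam question: how far does the barrier of the step below differ from level to level when one set of optimised structures serves every level?

The reactant carries a benzene ring with a nitro group on it, and that ring stands on C9, one end of the double bond between C9 and C8. C8 is joined to the methylene carbon C3, C3 to the ether oxygen O5, and O5 to C2, which is doubly bonded to the terminal methylene carbon C4. The chain of reacting atoms therefore runs C9, C8, C3, O5, C2, C4, and the ring on C9 is its one substituent.

The reaction as drawn is `O=[N+]([O-])c1ccc(/[CH:9]=[CH:8]/[CH2:3][O:5][CH:2]=[CH2:4])cc1>>O=[N+]([O-])c1ccc([C@H:9]([CH2:4][CH:2]=[O:5])[CH:8]=[CH2:3])cc1`. The step drawn here, read from left to right, is a Claisen-type [3,3]-sigmatropic rearrangement of an allyl vinyl or allyl aryl ether, sulfide or amine.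

Comparing the two sides, C4-C9 forms and O5-C3 breaks. C2-O5 rises to a double bond, and so does C3-C8. C4-C2 drops to a single bond, and so does C8-C9. The product thus has an aldehyde group at C2, and C9 bears the benzene ring, a vinyl group and the methylene carbon C4.

The saddle point and the minima on both sides were optimised at B3LYP-D3(BJ)/def2-SVP, in gas phase, and each other level here is a single point on those geometries. At the saddle point the reacting atoms form a ring of six atoms, a chair. By how much does each single point shift the barrier? How high does the saddle point then stand above the reactant at each level? And what becomes of the reaction energy?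

The setting, unless another is named: electronic energy, B3LYP-D3(BJ)/def2-SVP, the gas phase, with a barrier measured from the reactant at its lowest located minimum.

Begin with the first single point, which exchanges the basis set: in electronic energy in the gas phase, the change from B3LYP-D3(BJ)/def2-SVP to B3LYP-D3(BJ)/6-31G(d)//B3LYP-D3(BJ)/def2-SVP lowers the barrier, counted from the reactant at its lowest located minimum, by 2.3 kcal/mol. The second single point carries that same basis set, and in electronic energy in the gas phase, the change from B3LYP-D3(BJ)/def2-SVP to B3LYP/6-31G(d)//B3LYP-D3(BJ)/def2-SVP raises the barrier, counted from the reactant at its lowest located minimum, by 2.0 kcal/mol. The third has another functional and another basis set, and in electronic energy in the gas phase, the change from B3LYP-D3(BJ)/def2-SVP to M06-2X/def2-TZVP//B3LYP-D3(BJ)/def2-SVP raises the barrier, counted from the reactant at its lowest located minimum, by 6.8 kcal/mol.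

Now the barriers themselves, in the same order of levels. The geometry's own calculation yields a barrier of 29.0 kcal/mol at B3LYP-D3(BJ)/def2-SVP in the gas phase, in electronic energy, above the reactant at its lowest located minimum. The first single point comes to a barrier of 26.7 kcal/mol at B3LYP-D3(BJ)/6-31G(d)//B3LYP-D3(BJ)/def2-SVP in the gas phase, in electronic energy, above the reactant at its lowest located minimum. The second comes to a barrier of 31.0 kcal/mol at B3LYP/6-31G(d)//B3LYP-D3(BJ)/def2-SVP in the gas phase, in electronic energy, above the reactant at its lowest located minimum. The third stands at a barrier of 35.8 kcal/mol at M06-2X/def2-TZVP//B3LYP-D3(BJ)/def2-SVP in the gas phase, in electronic energy, above the reactant at its lowest located minimum.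

What remains is the energy of the product against that of the reactant, again in the same order. The geometry's own calculation yields a -11.8 kcal/mol reaction energy at B3LYP-D3(BJ)/def2-SVP in the gas phase, in electronic energy, between the reactant and the product, each at its lowest located minimum. The first single point has a -12.9 kcal/mol reaction energy at B3LYP-D3(BJ)/6-31G(d)//B3LYP-D3(BJ)/def2-SVP in the gas phase, in electronic energy, between the reactant and the product, each at its lowest located minimum. The second has a -9.4 kcal/mol reaction energy at B3LYP/6-31G(d)//B3LYP-D3(BJ)/def2-SVP in the gas phase, in electronic energy, between the reactant and the product, each at its lowest located minimum. The third has a -11.0 kcal/mol reaction energy at M06-2X/def2-TZVP//B3LYP-D3(BJ)/def2-SVP in the gas phase, in electronic energy, between the reactant and the product, each at its lowest located minimum.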